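In `C[Si](C)(C)O[C:2]1=[C:8](C)[CH2:1][S@@:6](=O)[O:3][CH2:7]1>>C[Si](C)(C)O[C:2]([C:8](C)=[CH2:1])=[CH2:7].O=[S:6]=[O:3]` the bonds that have to break are C1-S6 and C7-O3. As drawn, from left to right, this step is a retro-hetero-Diels-Alder loss of sulfur dioxide from a sultine to a diene. The reactant `C[C:8]1=[C:2](O[Si](C)(C)C)[CH2:7][O:3][S@:6](=O)[CH2:1]1` is a ring of six atoms, C2, C8, C1, S6, O3 and C7, with a drawn double bond between C2 and C8. C1 and C7 are the ring's two methylene groups: C1 links C8 to S6, and C7 links C2 to O3. S6 carries a doubly bonded oxygen outside the ring and is drawn with a defined configuration. C2 bears the trimethylsilyloxy group, and C8 bears a methyl group. The product side consists of two separate molecules. One is the open-chain diene `[CH2:1]=[C:8](C)[C:2](=[CH2:7])O[Si](C)(C)C`, whose four-carbon chain runs C1, C8, C2, C7, with the methylene carbons C1 and C7 at its ends. The other is sulfur dioxide `O=[S:6]=[O:3]`, made up of S6, O3 and the oxygen that lay outside the ring. C1-C8 rises to a double bond, and C2-C7 rises to a double bond. C8-C2 drops to a single bond. O3-S6 rises to a double bond. The product side has no bond between atoms that were unbonded in the reactant. The two levels differ in how the energy is computed, not in the structures: the geometries are those of B3LYP-D3(BJ)/def2-SVP; the comparison is of electronic energies in the gas phase; by reaction energy is meant the difference between the separate, relaxed molecules of the two sides. This step's reaction energy reads 12.1 kcal/mol at M06-2X/def2-TZVP and 10.0 kcal/mol at ωB97M-V/def2-TZVP: the reaction energy shifts by -2.1 kcal/mol. In this class, with 326 steps counted, the same change of level shifts the reaction energy by -2.0 kcal/mol in the median, by -2.5 kcal/mol to -1.1 kcal/mol in eight of ten; this step, one of those counted, lies inside that span. For a further step in this class, the class's rule gives that step's reaction energy at ωB97M-V/def2-TZVP as the one at M06-2X/def2-TZVP less 2.0 kcal/mol; 0.9 kcal/mol is the margin, that span's farthest reach from its median; the margin is on the shift between the two levels alone, not on how accurate either level is. This step by the rule: 12.1 kcal/mol less 2.0 kcal/mol comes to 10.1 kcal/mol; the calculation at ωB97M-V/def2-TZVP has 10.0 kcal/mol, 0.1 kcal/mol away, inside the margin.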